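`N#Cc1ccc([C:1]2=[CH:5][CH2:9][CH:7]=[CH:8][CH2:3]2)cc1>>N#Cc1ccc(-[c:1]2[cH:5][cH:9][cH:7][cH:8][cH:3]2)cc1.[H][H]`

`F[C:1]1=[CH:5][CH2:9][CH:7]=[CH:8][CH2:3]1>>F[c:1]1[cH:5][cH:9][cH:7][cH:8][cH:3]1.[H][H]`

The two reactions drawn here belong to one class: read from left to right, each is a loss of dihydrogen from a cyclohexa-1,4-diene to an arene.

One thing differs between the two structures: the group on C1, a 4-cyanophenyl ring in the 4-cyanophenyl member and a single fluorine atom in the fluoro member. Note the ring order for later: C1, C5, C9, C7, C8, C3, then back to C1, six carbons in all. Each reactant has this same ring, with C1-C5 and C7-C8 drawn as double bonds. C9 and C3 are the two methylene carbons, each sitting between those double bonds. One hydrogen on each is named here after its carbon: H9 on C9, H3 on C3. In both reactions, H9-C9 and C3-H3 break and H9-H3 forms, so the two named hydrogens leave as dihydrogen. C1 itself is in none of these three bonds. It is bonded directly to C3, so the varied group stands next to a reacting atom. C9 is two ring bonds from C1, by way of C5. In the 4-cyanophenyl group, the cyano group is further off, on the outer ring, opposite the carbon attached to C1. Besides dihydrogen, the fluoro member gives fluorobenzene, and the 4-cyanophenyl member gives a benzene ring bearing the 4-cyanophenyl group.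

The level and the medium stay the same throughout: B3LYP-D3(BJ)/def2-SVP, in the gas phase; both kinds of energy are computed on one set of geometries, optimised at B3LYP-D3(BJ)/def2-SVP, with the harmonic frequencies from there; the two barriers have the same kind of zero: the reactant at its lowest located minimum; no lower barrier is named where the two lie within 1.0 kcal/mol; zero-point-corrected means that the zero-point energy of the harmonic vibrations is added to the electronic energy.

In electronic energy the barrier is 46.3 kcal/mol for the 4-cyanophenyl member and 50.2 kcal/mol for the fluoro member; between the two lies a gap of 3.9 kcal/mol, the 4-cyanophenyl member being the lower.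

In the zero-point-corrected energy the calculation gives 41.7 kcal/mol for the 4-cyanophenyl member and 45.5 kcal/mol for the fluoro member, a gap of 3.8 kcal/mol with the 4-cyanophenyl member as the lower.

The barriers move by -4.6 kcal/mol for the 4-cyanophenyl member and by -4.7 kcal/mol for the fluoro member between electronic energy and the zero-point-corrected energy: the gap (the fluoro member's barrier less the 4-cyanophenyl member's) goes from +3.9 kcal/mol to +3.8 kcal/mol and so moves by 0.1 kcal/mol.

Among 107 counted pairs that 71 reactions of the class form, a barrier's move has a median size of 4.7 kcal/mol, a gap's move one of 0.1 kcal/mol, and eight of ten gaps move by no more than 0.2 kcal/mol; where the gap is called in electronic energy, in 45 pairs, the order holds in the zero-point-corrected energy in 44, turns in none and is too close to call in 1; the count takes in this pair too.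

When a further pair of the class is taken up, the gap in the zero-point-corrected energy is usually found within 0.2 kcal/mol of the gap in electronic energy; a single barrier is another matter: its median move, 4.7 kcal/mol, is at least twice the gap's, 0.1 kcal/mol; what is counted is what the change of the kind of energy does to a pair's gap, not the error of the harmonic treatment.

Here the gap moves by 0.1 kcal/mol, which is within the allowance of 0.2 kcal/mol; and the order stands: the lower barrier is the 4-cyanophenyl member's in electronic energy and in the zero-point-corrected energy.

How often such an estimate holds was counted on some computed cases of the class; for further cases it may hold less often.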